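How high is the barrier of this step, and what does that figure depend on? In the drawn reaction `Br/[CH:3]=[CH:9]/[CH:1]=[CH2:2].Fc1c(F)c(F)c(C[CH:5]=[O:7])c(F)c1F>>Fc1c(F)c(F)c(C[C@H:5]2[CH2:2][CH:1]=[CH:9][C@@H:3](Br)[O:7]2)c(F)c1F`, bromine sits on C3 at one end of the diene, and C2 at the other end is an unsubstituted methylene. The carbonyl carbon C5 carries a hydrogen and a methylene group, and that methylene bears the pentafluorophenyl ring. As drawn, from left to right, this step is a hetero-Diels-Alder reaction of a diene with a heterodienophile. The bonds C2-C5 and C3-O7 form, C1-C2, C3-C9 and C5-O7 drop to single bonds, and C1-C9 rises to a double bond.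

The forecaster reasoned that the aldehyde must react through its own electrophilicity with no acid to help. The forecaster judged the carbonyl pi bond a poorer partner than an activated alkene. It expected the pentafluorophenyl ring to lower the carbonyl acceptor orbital only inductively from one carbon away. The forecaster expected a barrier above that of ordinary carbon-carbon cycloadditions. The forecaster reasoned that two new single bonds at the cost of two pi bonds should release energy. It expected less release than in a carbon-only cycloaddition because the carbonyl pi bond is strong.

The setting, unless another is named: electronic energy, ωB97M-V/def2-TZVP//B3LYP-D3(BJ)/def2-SVP, the gas phase, with a barrier measured from the separated molecules. The calculation gives a 22.9 kcal/mol barrier above the separated molecules, in electronic energy at ωB97M-V/def2-TZVP//B3LYP-D3(BJ)/def2-SVP in the gas phase. The blind forecast of 28.0 kcal/mol for the barrier in electronic energy above the separated molecules at ωB97M-V/def2-TZVP//B3LYP-D3(BJ)/def2-SVP in the gas phase lies 5.1 kcal/mol over the calculated value.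

Zero-point energy comes next, with a 25.3 kcal/mol barrier above the separated molecules, in electronic energy with zero-point energy at ωB97M-V/def2-TZVP//B3LYP-D3(BJ)/def2-SVP in the gas phase. Enthalpy then gives a 24.2 kcal/mol barrier above the separated molecules, in enthalpy at ωB97M-V/def2-TZVP//B3LYP-D3(BJ)/def2-SVP in the gas phase. Free energy with harmonic vibrations yields a 40.0 kcal/mol barrier above the separated molecules, in free energy (harmonic, 1 atm) at ωB97M-V/def2-TZVP//B3LYP-D3(BJ)/def2-SVP in the gas phase. The treatment of low modes after Grimme gives each vibration an entropy between that of a harmonic oscillator and that of a free rotor, the softer the vibration the closer to the rotor, while zero-point energy and enthalpy stay harmonic. That treatment brings a 40.8 kcal/mol barrier above the separated molecules, in free energy (low modes after Grimme, 1 atm) at ωB97M-V/def2-TZVP//B3LYP-D3(BJ)/def2-SVP in the gas phase. The change of standard state brings a 38.1 kcal/mol barrier above the separated molecules, in free energy (harmonic, 1 M) at ωB97M-V/def2-TZVP//B3LYP-D3(BJ)/def2-SVP in the gas phase and a 38.9 kcal/mol barrier above the separated molecules, in free energy (low modes after Grimme, 1 M) at ωB97M-V/def2-TZVP//B3LYP-D3(BJ)/def2-SVP in the gas phase.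

All of these count from the separated molecules. The two partners also form a complex, and counting from it produces a 28.7 kcal/mol barrier above the complex of the two partners, in electronic energy at ωB97M-V/def2-TZVP//B3LYP-D3(BJ)/def2-SVP in the gas phase. In free energy with low modes after Grimme, the same zero shows a 32.8 kcal/mol barrier above the complex of the two partners, in free energy (low modes after Grimme, 1 atm) at ωB97M-V/def2-TZVP//B3LYP-D3(BJ)/def2-SVP in the gas phase.

Now the end of the path. The step has a reaction energy of -21.5 kcal/mol between the minima at the two ends of the path, in electronic energy at ωB97M-V/def2-TZVP//B3LYP-D3(BJ)/def2-SVP in the gas phase. The calculation also reports a reaction energy of -20.6 kcal/mol between the minima at the two ends of the path, in electronic energy at B3LYP-D3(BJ)/def2-SVP in the gas phase. The two sides show a reaction energy of -31.8 kcal/mol between the separate, relaxed molecules of the two sides, in electronic energy at ωB97M-V/def2-TZVP//B3LYP-D3(BJ)/def2-SVP in the gas phase. The blind forecast of -16.0 kcal/mol for the reaction energy in electronic energy between the separate, relaxed molecules of the two sides at ωB97M-V/def2-TZVP//B3LYP-D3(BJ)/def2-SVP in the gas phase lies 15.8 kcal/mol over the calculated value.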